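The bonds that have to be made and broken stand in `C[C:3]1=[CH:9][CH2:7][CH2:8][CH:12]=[C:4]1F.C[C:13]#[C:5]C>>C[c:3]1[cH:9][cH:7][cH:8][cH:12][c:4]1F.C/[CH:13]=[CH:5]\C`: H7-C13 and H8-C5 form, while H7-C7 and C8-H8 break. The step drawn here, read from left to right, is a transfer of two hydrogens from a cyclohexadiene to an alkyne, drawn as one step. The cyclohexadiene `C[C:3]1=[CH:9][CH2:7][CH2:8][CH:12]=[C:4]1F` is a six-membered ring that runs C3, C9, C7, C8, C12, C4 and back to C3. Its two double bonds are C3-C9 and C12-C4, and C3 and C4 are neighbours, C3 bearing a methyl group and C4 a fluorine. C7 and C8 are adjacent methylene carbons: C7 holds H7 and C8 holds H8, each beside one further hydrogen. The alkyne `C[C:13]#[C:5]C` has the triple bond C13-C5, with one methyl group on each of these carbons. New in `C[c:3]1[cH:9][cH:7][cH:8][cH:12][c:4]1F` is the benzene ring, with one hydrogen left on each of C9, C7, C8 and C12. New in `C/[CH:13]=[CH:5]\C` is the double bond C13-C5, where C13 bears the former H7 and a methyl group, C5 bears the former H8 and a methyl group, and the two methyl groups stand cis. Barriers from the separated molecules, in electronic energy, in the gas phase, on geometries optimised at B3LYP-D3(BJ)/def2-SVP. From M06-2X/def2-TZVP to ωB97M-V/def2-TZVP this step's barrier goes from 37.5 kcal/mol to 37.3 kcal/mol: by -0.2 kcal/mol. Computed alike, 46 steps of its class show a median move of 0.0 kcal/mol; the middle eight tenths reach from -0.4 kcal/mol to +0.6 kcal/mol: this step lies inside that span. Little comes from the class's median move, 0.0 kcal/mol, so look to the allowance; for a next step computed alike, put the ωB97M-V/def2-TZVP barrier at the M06-2X/def2-TZVP barrier plus the class's median, allowance 0.6 kcal/mol: in eight of ten cases or more a counted step stayed within the allowance. The bare distance between this step's two barriers is 0.2 kcal/mol; once the median is added the distance is 0.2 kcal/mol (the sum: 37.5 kcal/mol): within the allowance. None of the 46 steps counted is this step.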